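`C[C:6](=[O:2])/[CH:1]=[C:5](/c1cccc(C#N)c1)[CH3:8]>>C/[C:6]([OH:2])=[CH:1]/[C:5](c1cccc(C#N)c1)=[CH2:8]`

`CO/[C:5]([CH3:8])=[CH:1]/[C:6](C)=[O:2]>>CO[C:5](=[CH2:8])/[CH:1]=[C:6](/C)[OH:2]`

The two reactions drawn here belong to one class: read from left to right, each is a [1,5] sigmatropic shift of hydrogen from a methyl group, cis to the carbonyl group, to the oxygen of an enone or enal, giving a dienol.

What stays the same in the 3-cyanophenyl member and the methoxy member is the reacting chain: O2 is double-bonded to C6, C6 is joined to C1, C1 is double-bonded to C5, and C5 is joined to the methyl carbon C8. C6 also carries a methyl group of its own, outside the reacting atoms, and each reactant is a methyl ketone with a carbon-carbon double bond next to the carbonyl group. In both reactions the hydrogen H8 passes from C8 to O2: H8-C8 breaks and H8-O2 forms. In the same step, C8-C5 and C1-C6 each rise to a double bond, while C5-C1 and C6-O2 each drop to a single bond. The one group that differs stands directly on C5, an atom of both C8-C5 and C5-C1. In the 3-cyanophenyl member it is an aromatic ring joined through a ring carbon, with the cyano group at the meta position of that ring. In the methoxy member it is a methoxy group joined through its oxygen. No bond of either group changes as drawn. Each product is a dienol: O2 carries the former H8 as a hydroxyl group on C6, the double bonds are C1-C6 and C8-C5, and C8 is a methylene end.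

All barriers here are electronic energies from one level, B3LYP-D3(BJ)/def2-SVP; one set of geometries, from the gas phase, serves both media; no lower barrier is named where the two lie within 1.0 kcal/mol; both members' barriers are counted from the reactant at its lowest located minimum.

For the 3-cyanophenyl member the barrier in the gas phase is 26.1 kcal/mol, for the methoxy member it is 27.3 kcal/mol: the 3-cyanophenyl member has the lower one, by 1.2 kcal/mol.

The 3-cyanophenyl member's barrier stands at 27.6 kcal/mol and the methoxy member's at 28.4 kcal/mol in a conductor-like polarizable continuum model of acetonitrile, a gap of 0.8 kcal/mol: too close to call.

With the change of medium the 3-cyanophenyl member's barrier moves by +1.5 kcal/mol and the methoxy member's by +1.1 kcal/mol; the methoxy member's barrier less the 3-cyanophenyl member's makes a gap of +1.2 kcal/mol before the change and of +0.8 kcal/mol after, a move of 0.4 kcal/mol.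

With 75 pairs of 67 reactions of this class counted, the same change of medium moves a barrier by 1.1 kcal/mol in the median and a pair's gap by 0.1 kcal/mol, sizes without sign; eight of ten gaps move by 0.3 kcal/mol or less; among the 28 pairs with a called gap in the gas phase the order is the same in the conductor-like model of acetonitrile for 23, the other way round for none and too close to call for 5; this pair is one of those counted.

Should a further pair of this class come up, carry the gap over from the gas phase to the conductor-like model of acetonitrile unchanged and allow 0.3 kcal/mol, which covers eight cases of ten; the barriers themselves move at least twice as far: 1.1 kcal/mol in the median against 0.1 kcal/mol; what is counted is how the change of medium carries through a pair, not the error of the continuum model.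

This pair's gap moves by 0.4 kcal/mol, beyond the 0.3 kcal/mol that eight of ten keep; the 3-cyanophenyl member has the lower barrier in the gas phase; in the conductor-like model of acetonitrile the two are too close to call.

How often such an estimate holds was counted on some computed cases of the class; for further cases it may hold less often.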